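Begin at the far end of the benzyl group in `O[C:7]([C@@H:2]1[CH2:1]c2c(ncn2Cc2ccccc2)[CH2:6][N:3]1[C:5]([c:8]1cccc[cH:10]1)=[O:9])=[O:4]`, compound P. Its methylene leads to a nitrogen of an imidazole, and the imidazole is fused through its carbons to a saturated ring. From the fusion, the methylene C1 leads to C2 on one path and the methylene C6 leads to N3 on the other, while C2 and N3 are bonded to each other. C2 carries the carboxylic acid at C7, and N3 carries the benzoyl group: C5, with O9 and the phenyl ring at C8.

Now begin at the methyl group on the pyrazole of `Cn1cc(-c2ncc(C#N)c(N3C[C@@H:11]4C[C@H]3[CH2:12][N:16]4[C:15](=[O:13])[CH:14]3CC3)n2)cn1`, compound Q. The pyrazole is attached to a pyrimidine bearing a nitrile, and the pyrimidine is attached to a nitrogen of a bridged saturated ring system. The opposite nitrogen of that system, N16, lies between the bridgehead C11 and the methylene C12, and it carries C15, with O13 and the cyclopropyl ring at C14.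

Each shows a rotation about the carbon-nitrogen bond in a tertiary amide. In each drawing the nitrogen belongs to a ring and holds a methine on one side and a methylene on the other, and the carbonyl carbon carries a carbon group. The source of geometries and energies is the neural network potential OrbMol v2. At the moving part, a phenyl ring on C5 stands against a cyclopropyl ring on C15, and the acid on C2 stands against the ring bridge at C11. These molecules differ in more than the groups next to the axis.

Which ring carbon faces the carbonyl oxygen at each stage? Before the turn C2 of compound P stands on the side of O9, and after the turn C6 does. The torsion angle O9-C5-N3-C6 of compound P reads 44° at the transition state, against about 135° before the turn and about 20° after the turn. The torsion O9-C5-N3-C2 of compound P reads -84° at the transition state, against about -5° before the turn and about 175° after the turn. At the transition state both groups on N3 of compound P lean toward O9, one on each face of the carbonyl plane. C5-N3 of compound P goes from 1.39 Å before the turn to 1.45 Å in the transition structure and to 1.37 Å after the turn. At the transition state the angle sum at N3 of compound P comes to about 340°; it is 345° before the turn and 356° after the turn. C7-C2 of compound P turns as well on the way; the torsion angle O4-C7-C2-C1 of compound P reads 141° at the saddle, against about 70° before the turn and about -175° after the turn. A turn about C5-C8 of compound P comes with the motion; the twist about C5-C8 (zero when flat) of compound P goes from about 40° before the turn to about 5° in the transition structure and to about 85° after the turn.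

The same reading applies to the second drawing, with C11 in the place of C2, C12 in the place of C6, and O13 in the place of O9. Before the turn C11 of compound Q stands on the side of O13, and after the turn C12 does. The torsion O13-C15-N16-C12 of compound Q is about -160° before the turn, 60° at the saddle point and about 15° after the turn. The dihedral angle O13-C15-N16-C11 of compound Q is about -5° before the turn, -57° in the transition state and about 165° after the turn. At the transition state C11 and C12 of compound Q straddle the carbonyl plane and lean toward O13. C15-N16 of compound Q moves from 1.36 Å through 1.44 Å in the transition state to 1.36 Å. Before the turn the angle sum at N16 of compound Q is 355°, at the transition state about 330°, after the turn 355°. C15-O13 of compound Q moves from 1.22 Å through 1.21 Å at the transition state to 1.22 Å. C15-C14 of compound Q is 1.49 Å before the turn, 1.48 Å at the saddle point and 1.49 Å after the turn.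

Gas-phase electronic energy is meant, measured from the first minimum. The energy profiles give a saddle point 10.6 kcal/mol above the start for compound P and a climb of 16.4 kcal/mol to the saddle point for compound Q. A single starting conformer stands behind each barrier. End minus start of compound P is 0.7 kcal/mol, too little to call one the lower. The potential aims to copy ωB97M-V in def2-TZVPD. The end of compound Q lies 1.0 kcal/mol above the start. Each molecule has one located transition state here, and more may exist. The profile also gives a return barrier of compound Q of 15.4 kcal/mol. From compound P to compound Q the barrier goes up by 5.8 kcal/mol.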